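`O=C1CC/[N+:6](=[CH:1]\C2CC2)[N-:4]1.C[CH:7]=[O:2]`

Notes for later me, one step, worked from the drawings.

Left-hand molecule: a five-membered ring made of two nitrogens, a carbonyl carbon and two methylene carbons. C1 sits outside that ring, double-bonded to N6, and carries a cyclopropyl group and one hydrogen. N6 has the formal plus charge. N4 has the formal minus charge and sits directly on the ring carbonyl carbon, so the carbonyl group is the neighbour of this nitrogen. The other molecule is small: C7 carries a methyl group and one hydrogen and is double-bonded to O2.

The whole step as drawn: `O=C1CC/[N+:6](=[CH:1]\C2CC2)[N-:4]1.C[CH:7]=[O:2]>>C[C@H:7]1[N:4]2C(=O)CC[N:6]2[C@H:1](C2CC2)[O:2]1`

As drawn, from left to right, this step is a 1,3-dipolar cycloaddition of an azomethine imine to a carbonyl group.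

Two bonds form, C1-O2 and N4-C7. C1-N6 drops to a single bond, and O2-C7 drops to a single bond. The formal charges on N4 and N6 are gone on the right-hand side, where the drawn product is neutral. C1 keeps its cyclopropyl group and its hydrogen, C7 keeps its methyl group and its hydrogen, and both are stereocentres as drawn. O2 ends up between C1 and C7. The right-hand molecule has two five-membered rings sharing the two nitrogens. The ring carbonyl group and the two methylene groups appear unchanged on both sides.

Convention for these notes: unless something else is named, barriers are counted from the complex of the two partners and given in electronic energy, in the gas phase, at B3LYP-D3(BJ)/def2-SVP. Also, bond orders are Wiberg bond orders in the IAO basis.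

How long are C1-O2 and N4-C7 on the way up, and what energy goes with them? Once 50% of the stretch of the path in which the bonds change lies behind, the electronic energy at B3LYP-D3(BJ)/def2-SVP in the gas phase has come to 11.0 kcal/mol above the complex of the two partners; C1-O2 measures 2.08 Å (bond order 0.26), N4-C7 measures 1.92 Å (0.45).

Where on that stretch does the transition state lie? 55% of the stretch of the path in which the bonds change lies before the transition state. This transition state is exo.

How high does it stand? The climb comes out as a barrier of 11.4 kcal/mol at B3LYP-D3(BJ)/def2-SVP in the gas phase, in electronic energy, above the complex of the two partners. Right beside it stands a barrier of 9.7 kcal/mol at ωB97M-V/def2-TZVP//B3LYP-D3(BJ)/def2-SVP in the gas phase, in electronic energy, above the complex of the two partners.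

How far have the bond changes come at that saddle point? Judged by how far the bond changes have come at the transition state, 43% on average (under 40% early, over 60% late), the transition state is central; the per cent of the stretch says where it lies on the way, which is another measure. The path runs in one stage.

Beyond the saddle point, the atoms to look at are again C1, O2, N4 and C7. Once 98% of the stretch of the path in which the bonds change lies behind, the electronic energy at B3LYP-D3(BJ)/def2-SVP in the gas phase has come to 6.2 kcal/mol below the complex of the two partners; C1-O2 measures 1.48 Å (bond order 0.87), N4-C7 measures 1.52 Å (0.90).

At 98% of that stretch the path is not yet at its end: the energy there lies 5.8 kcal/mol above the minimum at the product end of the path. The calculation gives a reaction energy of -12.0 kcal/mol at B3LYP-D3(BJ)/def2-SVP in the gas phase, in electronic energy, between the minima at the two ends of the path.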